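Look at this step with me, with labels on the reacting atoms: `c12cc(OC/[C:3](=[CH:7]/Oc3ccc4CCCc4c3)[O:4][CH2:5][CH:2]=[CH2:9])ccc2CCC1>>O([C@@H:7]([CH2:9][CH:2]=[CH2:5])[C:3](COc1cc2c(cc1)CCC2)=[O:4])c1ccc2c(c1)CCC2`. The forecaster thought of the unsubstituted parent the moment it saw these structures. The change drawn is a Claisen rearrangement of an allyl enol ether.

What must change? C5-O4 breaks and C9-C7 forms. C3-C7 drops to a single bond, and O4-C3 becomes double. C9-C2 becomes a single bond, and C2-C5 becomes double. What sits on the reacting carbons? C3 carries a methylene group bearing an aryloxy group, and C7 carries an aryloxy group directly.

How high should the barrier be? The forecaster reasoned from the barrier of the parent. The forecaster argued that the group on C3 should slightly stabilise a polarised transition state. It mistakenly expected the aryloxy group on C7 to make that carbon more nucleophilic toward the allyl fragment, whereas such a π donor pushes electron density onto the far alkene carbon, C3. It also expected that group to give up its enol ether conjugation in the step. The forecaster concluded that the barrier should lie somewhat beneath that of the parent.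

And what about the two bonds that break and form? The forecaster pictured C5-O4 as stretched and C9-C7 as long at the saddle point. The forecaster reasoned that the donor on C7 should favour a more dissociative transition state. That would put both lengths just above those of the parent.

Now to the calculation. The source of the structures and energies is OrbMol v2, which is a neural network potential. Gas-phase electronic energy is meant, measured from the reactant-side minimum.

How high is the climb? The calculation returns a 27.7 kcal/mol barrier. The blind guess of 26.0 kcal/mol for the barrier ended up 1.7 kcal/mol too low. Next comes a -20.6 kcal/mol reaction energy, between the two end minima. The barrier rests on one initial conformer.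

Now you can look at the transition state itself. GFN2-xTB supplied the Wiberg bond orders. Around the new carbonyl you find C3-C7 with a bond order of 1.37 at the transition state and O4-C3 with a bond order of 1.43. The allyl part shows C2-C5 with a bond order of 1.42 and C9-C2 with a bond order of 1.52.

What about the bond that breaks? The reactant has C5-O4 at 1.44 Å in the path's first minimum. The saddle point has C5-O4 with a bond order of 0.39 in the transition state, and with it a C5-O4 distance of 1.96 Å at the transition state. The guess of 2.00 Å for C5-O4 turned out 0.04 Å too long.

And the bond that forms? The product has C9-C7 of length 1.54 Å at the product end. The saddle point has C9-C7 with a bond order of 0.30 at the saddle, and with it a C9-C7 distance of 2.26 Å in the transition structure. The guess of 2.30 Å for C9-C7 lay 0.04 Å too long. The potential approximates ωB97M-V with def2-TZVPD. A shift fitted to DFT on steps of this kind lowered the energy of the saddle point by three tenths of a kcal/mol.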